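`COC(=O)[C:3]1=[C:9](C2OCCO2)[N:2](C)[C:7](=[O:1])[C:4]1=O>>COC(=O)[C:3](/[C:9](C1OCCO1)=[N:2]/C)=[C:4]=O.[C-:7]#[O+:1]`

`COC(=O)[C:3]1=[C:9](C(F)(F)F)[N:2](C)[C:7](=[O:1])[C:4]1=O>>COC(=O)[C:3](/[C:9](C(F)(F)F)=[N:2]/C)=[C:4]=O.[C-:7]#[O+:1]`

The two reactions shown share their class: either one, taken from left to right as drawn, is a loss of carbon monoxide from a pyrrole-2,3-dione to an imidoylketene.

The single change between the two structures is the group on C9: in the 1,3-dioxolan-2-yl member it is a 1,3-dioxolan-2-yl group, joined through the ring carbon that bears both oxygens, and in the trifluoromethyl member it is a trifluoromethyl group, joined through the carbon that bears the three fluorines. The left-hand side of each reaction is one molecule built on a five-membered ring of four carbons and one nitrogen. Its ring atoms run N2, C7, C4, C3, C9; N2 bears a methyl group, C7 bears O1, C4 bears a second carbonyl oxygen and C3 bears the methyl ester. The right-hand side is two molecules: carbon monoxide, made up of C7 and O1, and an open chain in which C3 links C9 to the ketene carbon C4. Two bonds break, N2-C7 and C7-C4, and the ring is gone. N2-C9 rises to a double bond, C4-C3 rises to a double bond and C7-O1 rises to a triple bond, while C3-C9 drops to a single bond. The changed group stands on C9 on both sides, so it sits on an atom whose bonds change, next to N2 and C3. C7 and C4 lie further off.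

Lower means further towards the negative; at 1.0 kcal/mol or less apart, two reaction energies are too close to call; a reaction energy is, for both members, the difference between the separate, relaxed molecules of the two sides, left-hand side subtracted from right-hand side; neither kind of energy has structures of its own: structures and harmonic frequencies are those of B3LYP-D3(BJ)/def2-SVP; the reaction energies compared come from the single level B3LYP-D3(BJ)/def2-SVP, for the gas phase; zero-point correction means adding, for each molecule, the energy that its harmonic vibrations keep at absolute zero.

For the reaction energy in electronic energy the calculation returns 41.5 kcal/mol for the 1,3-dioxolan-2-yl member and 35.2 kcal/mol for the trifluoromethyl member, so that the trifluoromethyl member lies 6.3 kcal/mol lower.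

In the zero-point-corrected energy, 36.6 kcal/mol is computed as the reaction energy of the 1,3-dioxolan-2-yl member, 30.6 kcal/mol as that of the trifluoromethyl member; the two differ by 6.0 kcal/mol, with the trifluoromethyl member the lower.

The difference, the trifluoromethyl member's reaction energy less the 1,3-dioxolan-2-yl member's, is itself a reaction energy: that of a formal exchange, the trifluoromethyl member's reaction run forwards and the 1,3-dioxolan-2-yl member's run backwards.

On going from electronic energy to the zero-point-corrected energy the reaction energy of the 1,3-dioxolan-2-yl member shifts by -4.9 kcal/mol, the one of the trifluoromethyl member by -4.6 kcal/mol; with its sign, the difference is -6.3 kcal/mol before and -6.0 kcal/mol after the change, 0.3 kcal/mol apart.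

For this class the count runs over 202 pairs, which draw on 139 reactions: 0.1 kcal/mol is the median size of a difference's change, 4.8 kcal/mol that of a reaction energy's shift; in eight pairs out of ten the change is 0.2 kcal/mol or less; a lower member is named in electronic energy in 150 pairs; in the zero-point-corrected energy that member stays lower in 149, gives way in none, and the call is too close in 1; this pair was itself counted.

If a further pair from the class is to be judged, take the difference as it stands in electronic energy and use that value in the zero-point-corrected energy: eight pairs out of ten stay within 0.2 kcal/mol; in 149 of the 150 ranked pairs the lower member stays the same; single reaction energies are shifted at least twice as much, 4.8 kcal/mol against 0.1 kcal/mol in the median; the accuracy of the harmonic treatment is not what these counts test.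

Held against that rule, this pair's difference changes by 0.3 kcal/mol, outside the rule's 0.2 kcal/mol; the ranking is the same both times: the trifluoromethyl member lies lower in electronic energy and in the zero-point-corrected energy.

How often such an estimate holds was counted on some computed cases of the class; for further cases it may hold less often.

B3LYP-D3(BJ)/def2-SVP puts the electronic reaction energies too high: on the same geometries ωB97M-V/def2-TZVP gives +30.6 kcal/mol for the 1,3-dioxolan-2-yl member and +24.4 kcal/mol for the trifluoromethyl member.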